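The methoxymethyl member is drawn as `F[C:2]F.COC[C:6](C)=[CH2:3]>>COC[C@@:6]1(C)[C:2](F)(F)[CH2:3]1`, and the fluoro member as `F[C:2]F.C[C:6](F)=[CH2:3]>>C[C@@:6]1(F)[C:2](F)(F)[CH2:3]1`.

The two reactions shown share their class: either one, taken from left to right as drawn, is an addition of a singlet carbene to an alkene (cyclopropanation).

The single change lies on C6: the methoxymethyl member carries a methoxymethyl group there, the fluoro member a fluorine atom. On the left-hand side of each member stand two molecules. One is the carbene, whose C2 bears two fluorine atoms. The other is an alkene whose methylene end, C3, is double-bonded to C6. The right-hand side of each member is one molecule with a three-membered carbon ring. C2-C3 and C2-C6 are the new bonds on the right-hand side. C3-C6 drops to a single bond, and no bond is gone. The varied group stands directly on C6, an atom whose bonds change: on an alkene carbon on the left-hand side, on a ring carbon on the right-hand side. In the methoxymethyl member it is joined to C6 through its methylene carbon, in the fluoro member through the fluorine atom itself.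

Either member's reaction energy is a difference between the separate, relaxed molecules of the two sides: right-hand side less left-hand side; neither the kind of energy nor the level changes: each number is an electronic reaction energy at B3LYP-D3(BJ)/def2-SVP; which member has the lower, that is the more negative, reaction energy is said only for differences above 1.0 kcal/mol; structures are not part of the comparison: reactants and products are the gas-phase ones in both media.

The methoxymethyl member has a reaction energy of -55.8 kcal/mol in the gas phase, the fluoro member one of -48.9 kcal/mol; the difference comes to 6.9 kcal/mol, and the lower value belongs to the methoxymethyl member.

The methoxymethyl member's reaction energy in a conductor-like polarizable continuum model of acetonitrile amounts to -55.5 kcal/mol, the fluoro member's to -48.8 kcal/mol; the difference comes to 6.7 kcal/mol, and the lower value belongs to the methoxymethyl member.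

The difference, the fluoro member's reaction energy less the methoxymethyl member's, is itself a reaction energy: that of a formal exchange, the fluoro member's reaction run forwards and the methoxymethyl member's run backwards.

The methoxymethyl member's reaction energy shifts by +0.3 kcal/mol between the gas phase and the conductor-like model of acetonitrile; the fluoro member's shifts by +0.1 kcal/mol; the difference reads +6.9 kcal/mol in the gas phase and +6.7 kcal/mol in the conductor-like model of acetonitrile and so changes by 0.2 kcal/mol.

For 106 pairs from 78 reactions of the class, 0.2 kcal/mol is the median size of a difference's change, 0.4 kcal/mol that of a reaction energy's shift; in eight pairs out of ten the change is 0.5 kcal/mol or less; a lower member can be named in the gas phase in 65 pairs: in the conductor-like model of acetonitrile the same member is lower in 64, the other in none, and the call is too close in 1; this pair is part of that count.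

For a pair of the class that was not counted, estimate the difference in the conductor-like model of acetonitrile by the one in the gas phase; eight times out of ten the two lie within 0.5 kcal/mol; of the 65 ranked pairs the ranking survives in 64; for a single reaction energy the median shift is 0.4 kcal/mol, two times the difference's 0.2 kcal/mol or more; whether the continuum model is right in itself, these counts do not say.

This pair: a change of 0.2 kcal/mol in the difference, within the 0.5 kcal/mol that covers eight pairs in ten; the methoxymethyl member stays the lower member, in the gas phase and in the conductor-like model of acetonitrile.

How often such an estimate holds was counted on some computed cases of the class; for further cases it may hold less often.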